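A: Begin with what the forecaster could see: the two drawn structures, `C[CH:8](N[C:3](N)=[O:5])[N:7]=O` and `C[CH:8]1N[C:3]1(N)[O:5][N:7]=O`, the bonds that change, and the question asked. What it could not see was any energy, any length, any bond order.

B: Then read me the structures.

A: In the reactant C8 carries a methyl group, a nitroso group through N7, and the urea nitrogen that links it to the carbonyl carbon C3. In the product the nitroso group is bound to O5. C8 and C3 are joined, so a three-membered ring of C8, C3 and the urea nitrogen has closed. C8-N7 breaks, N7-O5 forms, C8-C3 forms, and C3-O5 drops to a single bond.

B: How did the forecaster argue from that to a barrier?

A: The forecaster reasoned that giving up a carbon-nitrogen single bond is costly and that the new nitrogen-oxygen bond would repay little. It thought the small ring with an amino group and the oxygen-bound nitroso group on one carbon would be a poor product. The barrier was therefore expected to be very high.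

B: And the place of the transition state?

A: The forecaster judged the step to be strongly uphill, and it concluded that the transition state should look like the product. It pictured the nitroso nitrogen partly bound to both C8 and O5. The forecaster expected the breaking bond to be clearly stretched, and it expected the forming bond to be somewhat shorter than that yet still away from its final length.

B: Now the geometry. What encloses the reacting atoms at the saddle point?

A: A ring of four atoms: C8, C3, O5 and N7. Start with the bond that is given up. The optimised structures have C8-N7 at 1.53 Å at the reactant end of the path and C8-N7 at 2.53 Å at the transition state. On this distance, the forecast of 2.05 Å for C8-N7 is 0.48 Å shorter than the calculated value.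

B: The bond to oxygen?

A: The calculation finds N7-O5 at 1.83 Å, against N7-O5 at 1.42 Å at the product end of the path. The blind forecast of 1.90 Å for N7-O5 at the transition state is 0.07 Å longer than the calculated value and counts as a hit.

B: And the ring closure?

A: The saddle point shows C8-C3 at 1.72 Å, and the path ends with C8-C3 at 1.49 Å at the product end of the path.

B: Lengths are one gauge. How far have the bonds come electronically?

A: A definition before that: by bond order is meant the Wiberg bond order in the IAO basis, by charge the IAO charge, at B3LYP-D3(BJ)/def2-SVP. On that gauge C8-N7 stands at 80% of its change in bond order at the transition state, C8-C3 stands at 62% of its change in bond order, and N7-O5 stands at 49% of its change in bond order. Over the set, the three forming and breaking bonds have made 64% of their change in bond order on average. Concerning the position on the path, the blind forecast that the transition state would be late holds: this is a late transition state.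

B: That leaves the energies. What convention?

A: For the convention, what follows is electronic energy at ωB97M-V/def2-TZVP on geometries from B3LYP-D3(BJ)/def2-SVP in the gas phase wherever nothing else is named, with each barrier counted from the minimum at the reactant end of the path. Between the two minima the computed result is a reaction energy in electronic energy between the minima at the two ends of the path at ωB97M-V/def2-TZVP//B3LYP-D3(BJ)/def2-SVP in the gas phase that comes to 46.4 kcal/mol.

B: How high is the climb?

A: The saddle point stands on a 74.3 kcal/mol barrier in electronic energy above the minimum at the reactant end of the path at ωB97M-V/def2-TZVP//B3LYP-D3(BJ)/def2-SVP in the gas phase. Set beside that number, the blind forecast of 60.0 kcal/mol for the barrier in electronic energy above the minimum at the reactant end of the path at ωB97M-V/def2-TZVP//B3LYP-D3(BJ)/def2-SVP in the gas phase lies 14.3 kcal/mol under the calculated value.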